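Notes to self on this step: `[C@H](Cc1cnc(OC)c(c1)OC)([C@]12OCOC2=CC(=O)[C@@H](C[CH:2]=[CH2:5])C1)C.Fc1ccc([C:1]#[N+:9][O-:3])cc1>>[O:3]1[N:9]=[C:1]([CH2:5][C@H:2]1C[C@H]1C[C@]2([C@H](Cc3cc(OC)c(nc3)OC)C)OCOC2=CC1=O)c1ccc(cc1)F`

First look: the forecaster thought that the terminal alkene of the substrate would be unactivated, because saturated carbons should keep the ketone and the enone from polarizing it much. The forecaster saw the structures, the changing bonds, the method and the questions, but no number. The forecaster judged that the para-fluorophenyl group would change the reactivity of the nitrile oxide only slightly, because the withdrawing and donating effects of the fluorine should largely offset each other. The barrier should therefore resemble that of a simple aryl nitrile oxide adding to a monosubstituted alkene. The forecaster expected attractive dispersion contact between the large substrate and the aryl ring to pull the value down. It reasoned that counting from separated molecules without entropy would pull it down further.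

The forecaster pictured an early transition state, since it expected a high-energy nitrile oxide and a very exothermic step. The forecaster reasoned that C5-C1 would be the shorter forming bond, because the terminal methylene should be accessible and should offer the largest orbital overlap. The forecaster expected C2-O3 to be the longer one, because C2 should be hindered by its chain and the oxygen end of the nitrile oxide should reach less far.

Now the drawn structures. The substrate carries an allyl chain on its ring, and C2 and C5 are the two alkene carbons, with C5 the terminal methylene. In the nitrile oxide, C1 bears the fluorophenyl ring and is joined to N9, which is joined to O3. The product carries a new five-membered ring. C5-C1 forms, C2-O3 forms, C5-C2 becomes a single bond, and C1-N9 goes from a triple to a double bond. This is a cycloaddition of a nitrile oxide to a terminal alkene.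

The coordinates and energies come from a neural network potential, OrbMol v2. The potential was fitted to ωB97M-V with def2-TZVPD. Geometries and energies both include a correction from a small network trained on related steps at the potential's target DFT level. For the energies, the zero is the separate molecules, with gas-phase electronic energy.

The step has an 8.5 kcal/mol barrier, and the blind guess of 9.0 kcal/mol for the barrier was 0.5 kcal/mol too high. Over the whole step the computation finds a reaction energy that comes to -56.4 kcal/mol, between the separated, relaxed molecules of both sides. The path was traced from a single initial conformer.

Next, the bonds themselves: Wiberg bond orders and charges were computed with GFN2-xTB. The two forming bonds carry a bond order of 0.25 for C5-C1 at the saddle and a bond order of 0.18 for C2-O3. Alongside them, the computation gives a bond order of 1.70 for C5-C2, a bond order of 2.07 for C1-N9 and a bond order of 1.37 for N9-O3.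

As a yardstick for distances, the computation shows a C5-C1 distance of 1.50 Å at the path's end and C2-O3 at 1.45 Å at the end of the path. For the carbon-carbon bond the optimised structure has C5-C1 measuring 2.21 Å at the transition state, and the forecast of 2.25 Å for C5-C1 was 0.04 Å too long. The carbon-oxygen bond stands with C2-O3 of length 2.27 Å at the saddle, and the forecast of 2.42 Å for C2-O3 proved 0.15 Å too long.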